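Which bonds have to be made and broken in `C/[N+:4]([CH2-:5])=[CH:1]/C#N.CC(=O)O[CH:6]=[CH2:9]>>CC(=O)O[C@H:6]1[CH2:5][N:4](C)[C@H:1](C#N)[CH2:9]1`, and how high is the barrier of this step?

As drawn, from left to right, this step is a 1,3-dipolar cycloaddition of an azomethine ylide to an alkene.

Two bonds have to be made, C1-C9 and C5-C6, each joining a carbon of one molecule to a carbon of the other. C9-C6 drops to a single bond. No pair of atoms loses its connection.

The ylide, `C/[N+:4]([CH2-:5])=[CH:1]/C#N`, is an open chain of three reacting atoms, C1, N4 and C5. N4 stands in the middle of that chain. It carries the formal positive charge and a methyl group, is double-bonded to C1 and is single-bonded to C5. C5 is a methylene end with the formal negative charge, so the molecule as a whole is neutral. C1 carries one hydrogen and the cyano group.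

The alkene, `CC(=O)O[CH:6]=[CH2:9]`, is vinyl acetate. C9 is its methylene end, with two hydrogens. C6 carries one hydrogen and the single-bonded oxygen of the acetate group.

The new bonds pair the reacting ends in one particular way. C5, the end of the ylide with only hydrogens on it, is joined to C6, the carbon bearing oxygen. C1, the carbon bearing the cyano group, is joined to C9, the end of the alkene with only hydrogens on it.

The product, `CC(=O)O[C@H:6]1[CH2:5][N:4](C)[C@H:1](C#N)[CH2:9]1`, has a new ring of five atoms and no formal charges. N4 is now a neutral ring nitrogen with three single bonds, one of them to its methyl group. C1 and C6 are now stereocentres as drawn, bearing the cyano group and the acetate group, and C5 and C9 are ring methylenes. The transition state of this step has the endo shape.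

Electronic energies in the gas phase, barriers from the complex of the two partners; both levels on geometries from B3LYP-D3(BJ)/def2-SVP. From the separated molecules this step's barrier at B3LYP-D3(BJ)/def2-SVP reads -0.8 kcal/mol: the minus sign means that the saddle point lies below them; they first bind to a complex 7.9 kcal/mol below them, and from that complex the barriers here are counted. Keep basis-set superposition in mind: with a double-zeta basis, partners that sit close use each other's basis functions, so the complex and the saddle point both come out a few kcal/mol too low relative to the separated molecules. +1.6 kcal/mol: by so much this step's barrier moves from B3LYP-D3(BJ)/def2-SVP, 7.1 kcal/mol, to ωB97M-V/def2-TZVP, 8.7 kcal/mol. Eight of ten of the 308 steps of its class computed alike show a move between +0.4 kcal/mol and +2.5 kcal/mol, with a median of +1.5 kcal/mol: this step lies inside that span. A next step of this class computed alike: its barrier at B3LYP-D3(BJ)/def2-SVP plus the class's median, give or take 1.1 kcal/mol, is what to expect at ωB97M-V/def2-TZVP: it held in eight of ten or more of these steps. For this step too the sum came within the allowance: 8.6 kcal/mol, 0.1 kcal/mol from its barrier at ωB97M-V/def2-TZVP; taken as it is, the barrier at B3LYP-D3(BJ)/def2-SVP misses that at ωB97M-V/def2-TZVP by 1.6 kcal/mol; this step is itself among the 308 steps counted.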